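Take the bonds that have to be made and broken, and read them off the reaction as drawn: `C[C:2]1=[CH:1][CH:5]=[CH:3][C@:4]1(C)[CH:8]=O>>C[C:2]1=[C:4](C)[C@@H:3]([CH:8]=O)[CH:5]=[CH:1]1`. As drawn, from left to right, this step is a [1,5]-sigmatropic shift of an acyl group around a cyclopentadiene ring. Which bonds are they? C8-C3 forms and C8-C4 breaks. C8 is the carbon of the aldehyde group, bonded to C4 on the left side of the arrow and to C3 on the right.

What does the reactant look like? You have a ring of five carbons: C4 is joined to C2 and C3, C2 to C1, C1 to C5, and C5 to C3. It holds two double bonds, C1-C2 and C3-C5, and the single bond C1-C5 stands between them. C4 is the saturated ring carbon. It bears a methyl group and the aldehyde group, has no hydrogen, and is a stereocentre as drawn. C2 bears the second methyl group, while C1, C3 and C5 each bear one hydrogen. C8 bears its oxygen and one hydrogen on both sides of the arrow.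

And the remaining four bonds? All four lie in the ring, and each changes its order. C4-C2 rises to a double bond, and so does C5-C1. C3-C5 drops to a single bond, and so does C1-C2.

What is new in the product? Its saturated ring carbon is now C3, a stereocentre that bears one hydrogen and the aldehyde group. C4 keeps its methyl group and has gained a double bond to C2, so the two methyl-bearing carbons now share one double bond.

Counted from the reactant at its lowest located minimum; in this class one molecule passes through the saddle point; all at B3LYP-D3(BJ)/def2-SVP in the gas phase, the geometries and harmonic frequencies too. Vibrations keep half a quantum each even at absolute zero: the zero-point energy; its change on the way to the saddle point goes into the barrier. 14.7 kcal/mol in electronic energy, 13.7 kcal/mol with zero-point energy: a correction of -1.0 kcal/mol. Over 145 counted reactions of the class: a median of -1.0 kcal/mol, -1.5 kcal/mol to -0.8 kcal/mol for four in five. What to try on a further reaction of the class: take off 1.0 kcal/mol, allow a margin of 0.5 kcal/mol; at least four cases in five stayed inside that. For this reaction the median correction gives 13.7 kcal/mol, the computed barrier 13.7 kcal/mol: a gap of 0.0 kcal/mol, inside the margin.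

How often such an estimate holds was counted on some computed cases of the class; for further cases it may hold less often.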